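A: We begin at the reactant end of the path, with the two structures side by side: `FC(F)(F)c1cccc(C[S@H+:2][SiH2-:5])c1>>FC(F)(F)c1cccc(C[S:2][SiH3:5])c1`.

B: Read the left side for me, atom by atom.

A: S2 carries a positive formal charge and has three partners: the methylene carbon, Si5 and H2. Si5 carries a negative formal charge and bears two further hydrogens. The methylene carbon hangs on a benzene ring, and a trifluoromethyl group stands meta to it on that ring.

B: Now the right side, in the same way.

A: S2 has no formal charge and two partners, the methylene carbon and Si5. The former H2 stands on Si5, which has three hydrogens and no formal charge. The ring, the trifluoromethyl group and the methylene carbon are drawn alike on both sides. Si5-S2 is drawn as a single bond on both sides as well.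

B: So Si5-H2 forms and S2-H2 breaks, and the two formal charges are gone from the drawing. Which class of step is that?

A: As drawn, from left to right, this step is a shift of a hydrogen from sulfur to silicon in the Lewis adduct of a silylene with a single thiol molecule, the second half of the insertion into the S-H bond, computed in the gas phase.

B: What are the terms for the energies and bond orders that we are going to use?

A: What follows is electronic energy at B3LYP-D3(BJ)/def2-SVP in the gas phase, with each barrier counted from the minimum at the reactant end of the path, wherever nothing else is named. By bond order is meant the Wiberg bond order in the IAO basis, by charge the IAO charge.

B: Then let us walk along the path. Where does H2 stand between S2 and Si5 partway along?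

A: 50% of the way along the stretch of the path in which the bonds change, the electronic energy at B3LYP-D3(BJ)/def2-SVP in the gas phase lies 13.9 kcal/mol above the minimum at the reactant end of the path; Si5-H2 measures 1.75 Å (bond order 0.40), S2-H2 measures 1.52 Å (0.57).

B: Where does the transition state lie, judged by bond order?

A: The two forming and breaking bonds have made 54% of their change in bond order at the transition state, on average: by that measure (under 40% early, over 60% late) it is central; where it lies on the way, in per cent of the stretch, is another measure.

B: And by the other measure, in per cent of the stretch?

A: 58% of the stretch of the path in which the bonds change lies before the transition state.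

B: How high is that saddle point?

A: The calculation finds a 14.1 kcal/mol barrier at B3LYP-D3(BJ)/def2-SVP in the gas phase, in electronic energy, above the minimum at the reactant end of the path. Beside it stands an 18.0 kcal/mol barrier at ωB97M-V/def2-TZVP//B3LYP-D3(BJ)/def2-SVP in the gas phase, in electronic energy, above the minimum at the reactant end of the path.

B: Past the saddle point, where does H2 stand between S2 and Si5?

A: 98% of the way along the stretch of the path in which the bonds change, the electronic energy at B3LYP-D3(BJ)/def2-SVP in the gas phase lies 5.9 kcal/mol above the minimum at the reactant end of the path; Si5-H2 measures 1.50 Å (bond order 0.88), S2-H2 measures 2.03 Å (0.10). At 98% of that stretch the path is not yet at its end: the energy there lies 51.4 kcal/mol above the minimum at the product end of the path. The computed step has a -45.5 kcal/mol reaction energy at B3LYP-D3(BJ)/def2-SVP in the gas phase, in electronic energy, between the minima at the two ends of the path.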